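`N#CC[N:3]=[N+:5]=[N-:8].C[C:6](Oc1ccccc1)=[CH2:1]`

The question is what exchanging the phenoxy group on C6 for a cyclobutyl group does to this azide cycloaddition and to its transition state. The phenoxy member is drawn as `N#CC[N:3]=[N+:5]=[N-:8].C[C:6](Oc1ccccc1)=[CH2:1]>>C[C@@:6]1(Oc2ccccc2)[N:8]=[N:5][N:3](CC#N)[CH2:1]1`, the cyclobutyl member as `N#CC[N:3]=[N+:5]=[N-:8].C[C:6](C1CCC1)=[CH2:1]>>C[C@:6]1(C2CCC2)[N:8]=[N:5][N:3](CC#N)[CH2:1]1`. The azide carries a cyanomethyl group on N3, and N8 is its terminal nitrogen. The alkene has a methylene end at C1, while C6 bears a methyl group and the group that varies. Two bonds form, N3-C1 and N8-C6, and a five-membered ring closes. The varied group sits directly on C6, an atom that gains a bond: an oxygen is attached there in the phenoxy member, a ring carbon in the cyclobutyl member.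

The forecaster judged that the cyclobutyl group would leave the alkene frontier orbitals much as they stand. From the phenoxy group one would expect the oxygen lone pair to push electron density onto C1 and to leave C6 the more electron-poor carbon. The forecaster reasoned that N8 would prefer an electron-rich carbon, and it thought the pairing of N8 with C6 mismatched. The forecaster expected the phenyl ring to soak up some of the oxygen donation and the overall activation to stay moderate. The mismatch should outweigh that activation, and the forecaster expected the cyclobutyl member to have the lower barrier by a gap of its own estimate.

What follows is electronic energy at ωB97M-V/def2-TZVP on geometries from B3LYP-D3(BJ)/def2-SVP in the gas phase, with each barrier counted from the separated molecules, wherever nothing else is named. On the order of the two members, the blind forecast that the cyclobutyl member would have the lower barrier holds: the barrier in electronic energy above the separated molecules at ωB97M-V/def2-TZVP//B3LYP-D3(BJ)/def2-SVP in the gas phase for the phenoxy member, 22.7 kcal/mol, is higher than that for the cyclobutyl member, 18.9 kcal/mol. The blind forecast of 1.5 kcal/mol for the gap by which the cyclobutyl member would lie below the other, both barriers taken in electronic energy above the separated molecules at ωB97M-V/def2-TZVP//B3LYP-D3(BJ)/def2-SVP in the gas phase, came out 2.3 kcal/mol too small. The barrier in electronic energy above the separated molecules at ωB97M-V/def2-TZVP//B3LYP-D3(BJ)/def2-SVP in the gas phase of the cyclobutyl member lies 3.8 kcal/mol below that of the phenoxy member.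

By bond order is meant the Wiberg bond order in the IAO basis, by charge the IAO charge, at B3LYP-D3(BJ)/def2-SVP. The varied group stands on C6. The bond to ask about next is N8-C6, the one that closes at that carbon. The two members are about the same in the N8-C6 distance and the charge on N3, all at the transition state. The other new bond is N3-C1, at the methylene end. N3-C1 at the transition state of the cyclobutyl member, 2.19 Å, is longer than that bond at the transition state of the phenoxy member, 2.13 Å. The next point is how evenly the two bonds stand within each member. In the phenoxy member, N3-C1 at the transition state of the phenoxy member, 2.13 Å, and N8-C6, 2.16 Å, are about the same. In the cyclobutyl member, N3-C1 at the transition state of the cyclobutyl member, 2.19 Å, and N8-C6, 2.18 Å, are about the same. The transition state is early in both members.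

The reacting atoms can also be compared by their charges. For the atom carrying the varied group, the charge on C6 at the transition state of the phenoxy member, 0.22 e, is more positive than that at the transition state of the cyclobutyl member, 0.03 e. At the methylene end, the charge on C1 at the transition state of the cyclobutyl member, -0.26 e, is more positive than that at the transition state of the phenoxy member, -0.29 e. At the azide terminus, the charge on N8 at the transition state of the cyclobutyl member, -0.15 e, is more positive than that at the transition state of the phenoxy member, -0.18 e.

The step ends in the ring products `C[C@]1(Oc2ccccc2)CN(CC#N)N=N1` and `C[C@@]1(C2CCC2)CN(CC#N)N=N1`, and the reaction energy in electronic energy between the separate, relaxed molecules of the two sides at ωB97M-V/def2-TZVP//B3LYP-D3(BJ)/def2-SVP in the gas phase for the phenoxy member, -32.7 kcal/mol, is higher than that for the cyclobutyl member, -36.3 kcal/mol. Lastly, the barrier in electronic energy above the separated molecules at B3LYP-D3(BJ)/def2-SVP in the gas phase for the cyclobutyl member, 12.2 kcal/mol, is lower than that for the phenoxy member, 14.6 kcal/mol.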